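One bond has to be made in `CO[C:9](=[CH2:4])[CH-:2][N+:8]#[C:6]c1ccncc1>>CO[C:9]1=[CH:2][N:8]=[C:6](c2ccncc2)[CH2:4]1`, C6-C4, and the drawing breaks none. What else has to be rewritten? C9-C4 drops to a single bond. C2-C9 rises to a double bond. C6-N8 is drawn triple on the left and double on the right. The minus charge on C2 and the plus charge on N8 stand on the left, and the right side carries neither. C6 bears the pyridine ring on both sides, and C9 bears the methoxy group.

C4 is the methylene end of the vinyl part. On the left, C4 and C6 are joined only through C9, C2 and N8. The drawn product holds a five-membered ring of four carbons and one nitrogen.

The step drawn here, read from left to right, is a 1,5-electrocyclisation of a C-vinyl nitrile ylide.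

The drawing settles atoms and connections. It gives no height for the path between them, and it gives no energy for the end of that path. So three things have to be asked. How high is the saddle point? Does that number stay put when the same geometries are evaluated by other methods? And where does the step end?

To fix the terms, the level is ωB97M-V/def2-TZVP//B3LYP-D3(BJ)/def2-SVP in the gas phase, the energies are given in electronic energy and a barrier is counted from the reactant at its lowest located minimum, unless something else is named. The closure of C6-C4 faces a barrier of 10.9 kcal/mol at ωB97M-V/def2-TZVP//B3LYP-D3(BJ)/def2-SVP in the gas phase, in electronic energy, above the reactant at its lowest located minimum.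

That is one number for one saddle point. The next thing to know is what the same structures give under the other methods. With the saddle point and the minima on both sides kept as optimised at B3LYP-D3(BJ)/def2-SVP, the barrier in electronic energy above the reactant at its lowest located minimum in the gas phase comes to 12.3 kcal/mol at B3LYP-D3(BJ)/def2-SVP, 12.4 kcal/mol at B3LYP/6-31G(d), 10.5 kcal/mol at B3LYP-D3(BJ)/6-31G(d), 11.9 kcal/mol at PBE0-D3(BJ)/def2-SVP and 10.9 kcal/mol at ωB97M-V/def2-TZVP.

Each of these can be held against the value from the method that made the geometries, one comparison at a time. With B3LYP-D3(BJ)/def2-SVP as the reference, B3LYP/6-31G(d)//B3LYP-D3(BJ)/def2-SVP moves the barrier, counted from the reactant at its lowest located minimum, by no more than 0.1 kcal/mol, in electronic energy in the gas phase: the two values count as about the same. What of the second comparison? With B3LYP-D3(BJ)/def2-SVP as the reference, B3LYP-D3(BJ)/6-31G(d)//B3LYP-D3(BJ)/def2-SVP gives a barrier, counted from the reactant at its lowest located minimum, that is 1.8 kcal/mol lower, in electronic energy in the gas phase. And the third? With B3LYP-D3(BJ)/def2-SVP as the reference, PBE0-D3(BJ)/def2-SVP//B3LYP-D3(BJ)/def2-SVP moves the barrier, counted from the reactant at its lowest located minimum, by no more than 0.4 kcal/mol, in electronic energy in the gas phase: the two values count as about the same.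

That leaves the end of the path. The step ends with a reaction energy of -40.6 kcal/mol at B3LYP-D3(BJ)/def2-SVP in the gas phase, in electronic energy, between the minima at the two ends of the path. The same step carries a reaction energy of -47.0 kcal/mol at ωB97M-V/def2-TZVP//B3LYP-D3(BJ)/def2-SVP in the gas phase, in electronic energy, between the minima at the two ends of the path.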